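`C1CC1[N+:7](=[CH2:4])[O-:3].C[CH:8]=[S:9]`

A cyclopropyl group sits on the nitrogen N7 of `C1CC1[N+:7](=[CH2:4])[O-:3]`, which carries a formal positive charge; its other neighbours are the methylene carbon C4 and the oxygen O3, which bears a formal negative charge. In `C[CH:8]=[S:9]` the thiocarbonyl carbon C8 bears a methyl group and one hydrogen and is double-bonded to the sulfur S9. The step as drawn is `C1CC1[N+:7](=[CH2:4])[O-:3].C[CH:8]=[S:9]>>C[C@@H:8]1[O:3][N:7](C2CC2)[CH2:4][S:9]1`. The step drawn here, read from left to right, is a 1,3-dipolar cycloaddition of a nitrone to a thiocarbonyl group. The product `C[C@@H:8]1[O:3][N:7](C2CC2)[CH2:4][S:9]1` is an uncharged five-membered ring with the atom sequence O3, N7, C4, S9, C8. Two bonds form: C4-S9 and O3-C8. C4-N7 drops to a single bond, and S9-C8 drops to a single bond. The formal charges on N7 and O3 are gone from the product, and C8 is drawn there as a stereocentre. Both levels are run on one set of geometries, from B3LYP-D3(BJ)/def2-SVP; reaction energies are differences between the separate, relaxed molecules of the two sides; the energies are electronic, in the gas phase. From B3LYP/def2-SVP to B3LYP-D3(BJ)/def2-SVP this step's reaction energy goes from -24.5 kcal/mol to -30.8 kcal/mol, a shift of -6.3 kcal/mol. Among the 40 steps counted for this class, the shift has a median of -7.9 kcal/mol, eight of ten from -9.8 kcal/mol to -6.5 kcal/mol; among those counted, this step lies over that span. Given a further step of the class, take 7.9 kcal/mol off the value at B3LYP/def2-SVP, and the result estimates that step's reaction energy at B3LYP-D3(BJ)/def2-SVP; 1.9 kcal/mol is the margin, as far as that span reaches from the median; what the margin covers is the shift's spread among the counted steps, not the error of either level. For this step the rule yields -24.5 kcal/mol less 7.9 kcal/mol, that is -32.4 kcal/mol, against -30.8 kcal/mol at B3LYP-D3(BJ)/def2-SVP; the difference, 1.6 kcal/mol, is inside the margin; a step beyond the span's end nearer the median can still lie inside the margin, which is the span's longer side.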